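The difluoromethyl member: `CC(=O)[N-:1]/[N+:3](C)=[N:4]/C(F)F.Br[C:2]#[CH:9]>>CC(=O)[N:1]1[N:3](C)[N:4](C(F)F)[C:2](Br)=[CH:9]1`. The ethyl member: `CC/[N:4]=[N+:3](\C)[N-:1]C(C)=O.Br[C:2]#[CH:9]>>CC[N:4]1[N:3](C)[N:1](C(C)=O)[CH:9]=[C:2]1Br`. One class holds both reactions shown: taken from left to right as drawn, either one is a 1,3-dipolar cycloaddition of an azimine to an alkyne.

In the difluoromethyl member and the ethyl member alike, the left-hand side holds two separate molecules, an azimine and an alkyne. The azimine has a chain of three nitrogens: N1 carries an acetyl group and a negative formal charge, N3 carries a methyl group and a positive formal charge, and N3 is double-bonded to N4. The alkyne has a triple bond between C2, which carries bromine, and C9, which carries hydrogen. The right-hand side of each reaction is one molecule with a five-membered ring of N1, N3, N4, C2 and C9, and it has no formal charges. Two bonds are new on that side: N4-C2 forms and N1-C9 forms. No link between labelled atoms is gone: N4-N3 drops to a single bond, and C2-C9, triple on the left-hand side, is a double bond on the right-hand side. The one group that is changed stands on N4: a difluoromethyl group in the difluoromethyl member, an ethyl group in the ethyl member. N4 is an atom whose bonds change, and the group is attached directly to it on each side: on the left-hand side N4 is the chain end double-bonded to N3, and on the right-hand side it is a ring nitrogen bonded to C2.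

The four numbers rest on the structures optimised at B3LYP-D3(BJ)/def2-SVP, on which the harmonic frequencies are computed at the same level; reaction energies are ranked with their signs, the more negative being the lower, and not ranked at 1.0 kcal/mol or less apart; neither the level nor the medium changes: each number is a reaction energy at B3LYP-D3(BJ)/def2-SVP in the gas phase; a reaction energy is, for both members, the difference between the separate, relaxed molecules of the two sides, left-hand side subtracted from right-hand side; free energy is meant at 298.15 K, with each molecule as an ideal gas at 1 atm; where two molecules become one, the free motion of two is traded for vibration in one, and the entropy so lost puts the reaction energy in free energy above the electronic one. Taken in electronic energy, the reaction energy is -74.1 kcal/mol in the difluoromethyl member's case and -72.1 kcal/mol in the ethyl member's; the difluoromethyl member's reaction energy is the lower of the two, by 2.0 kcal/mol. The difluoromethyl member's reaction energy in free energy amounts to -58.1 kcal/mol, the ethyl member's to -55.5 kcal/mol; the two differ by 2.6 kcal/mol, with the difluoromethyl member the lower. Subtracting the difluoromethyl member's reaction energy from the ethyl member's gives the energy of a formal exchange: the ethyl member's reaction forwards, the difluoromethyl member's backwards. The shifts from electronic energy to free energy are +16.0 kcal/mol (the difluoromethyl member) and +16.6 kcal/mol (the ethyl member); the difference between the two changes by 0.6 kcal/mol, from +2.0 kcal/mol to +2.6 kcal/mol. For this class the count runs over 570 pairs, which draw on 377 reactions: the median sizes are 17.1 kcal/mol for the shift of a reaction energy and 0.7 kcal/mol for the change of a difference; in eight pairs out of ten the change stays at 1.3 kcal/mol or less; 447 pairs can be ranked in electronic energy, and in free energy the ranking is unchanged in 418, reversed in 1 and lost, as too close, in 28; that count includes this pair. If the pair is a new one of this class, take the difference as it stands in electronic energy and use that value in free energy: eight pairs out of ten stay within 1.3 kcal/mol; the lower member stays the lower in 418 of 447 pairs that can be ranked; one reaction energy alone shifts by 17.1 kcal/mol in the median, at least double the 0.7 kcal/mol of a difference; whether the harmonic treatment is right in itself, these counts do not say. The rule, applied to this pair, misses by 0.6 kcal/mol, within the 1.3 kcal/mol allowed; in electronic energy as in free energy, the lower reaction energy belongs to the difluoromethyl member.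

How often such an estimate holds was counted on some computed cases of the class; for further cases it may hold less often.

On the same geometries the more reliable ωB97M-V/def2-TZVP gives electronic reaction energies of -73.9 kcal/mol for the difluoromethyl member and -70.0 kcal/mol for the ethyl member.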